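Start with what you can read off the drawings: which groups sit on the reacting atoms. The acetoxy member is `[CH2:5]=[NH+:8][CH2-:3].CC(=O)O[CH:9]=[CH2:6]>>CC(=O)O[C@H:9]1[CH2:3][NH:8][CH2:5][CH2:6]1`, and the tert-butyl member is `[CH2:5]=[NH+:8][CH2-:3].CC(C)(C)[CH:9]=[CH2:6]>>CC(C)(C)[C@H:9]1[CH2:3][NH:8][CH2:5][CH2:6]1`. Both use the same dipole, `[CH2:5]=[NH+:8][CH2-:3]`, with N8 in the middle and C3 and C5 at its two ends. Those two end carbons carry nothing but hydrogen. Each alkene has a bare methylene end, C6, and a substituted carbon, C9.

What differs? Only the group on C9. In `CC(=O)O[CH:9]=[CH2:6]`, C9 is bonded to the oxygen of an acetoxy group. In `CC(C)(C)[CH:9]=[CH2:6]`, C9 is bonded to the quaternary carbon of a tert-butyl group. Two new bonds are drawn, C5-C6 and C3-C9, and they close a ring of five atoms. The changed group therefore sits directly on an atom that gains a bond.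

What might you guess from the drawings alone? The forecaster reasoned that the three methyl groups would press against the hydrogens on C3 and C5. The forecaster thought that this penalty would make up the main part of the gap. It pictured the ester carbonyl lying over the cationic nitrogen, and it expected that contact to help the acetoxy member. The forecaster expected the acetoxy member to have the lower barrier, and it guessed a definite gap between the two members.

Here the level is ωB97M-V/def2-TZVP//B3LYP-D3(BJ)/def2-SVP in the gas phase, energies are told in electronic energy and a barrier is measured from the separated molecules, save where something else is named. On the order of the two barriers: the blind forecast that the acetoxy member would have the lower barrier holds: the barrier in electronic energy above the separated molecules at ωB97M-V/def2-TZVP//B3LYP-D3(BJ)/def2-SVP in the gas phase for the acetoxy member, 0.2 kcal/mol, is lower than that for the tert-butyl member, 2.1 kcal/mol. The blind forecast of 4.0 kcal/mol for the gap by which the acetoxy member would lie below the other, both barriers taken in electronic energy above the separated molecules at ωB97M-V/def2-TZVP//B3LYP-D3(BJ)/def2-SVP in the gas phase, came out 2.1 kcal/mol too large.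

What does the one change do, going from one member to the other? The barrier in electronic energy above the separated molecules at ωB97M-V/def2-TZVP//B3LYP-D3(BJ)/def2-SVP in the gas phase of the acetoxy member lies 1.9 kcal/mol below that of the tert-butyl member.

Now open each transition state and ask about the bonds at the changed carbon. Two words need fixing: by bond order is meant the Wiberg bond order in the IAO basis, by charge the IAO charge, at B3LYP-D3(BJ)/def2-SVP. You begin with C3-C9, the bond that forms on the carbon carrying the group, and you set it beside C5-C6. C5-C6 and C3-C9 are about equally far along at the transition state of the acetoxy member. Turn to the other member: at the transition state of the tert-butyl member, C5-C6 and C3-C9 are about equally far along.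

And where on the path do they stand? The transition state is early in both members. What else can you compare? The two members are about the same in the mean share of their change in bond order that the two forming bonds have made, the charge on C5, the charge on C3 and the synchronicity, all at the transition state.

Now look at the two alkene carbons, beginning with the one that carries the group. The charge on C9 at the transition state of the acetoxy member, 0.00 e, is more positive than that at the transition state of the tert-butyl member, -0.16 e. At the methylene end, the charge on C6 at the transition state of the tert-butyl member, -0.32 e, is more positive than that at the transition state of the acetoxy member, -0.35 e.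

Where does the step end? Each member closes the ring drawn at the start, and the reaction energy in electronic energy between the separate, relaxed molecules of the two sides at ωB97M-V/def2-TZVP//B3LYP-D3(BJ)/def2-SVP in the gas phase for the tert-butyl member, -72.1 kcal/mol, is higher than that for the acetoxy member, -75.3 kcal/mol.

Does the comparison of barriers hang on the method? Compare for yourself: the barrier in electronic energy above the separated molecules at B3LYP-D3(BJ)/def2-SVP in the gas phase for the acetoxy member, -3.4 kcal/mol, is lower than that for the tert-butyl member, -0.4 kcal/mol.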